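Bonds made and broken, read off `C=[C:8](/[CH:3]=[CH:9]\[NH2:1])[CH3:6]>>[CH4:6].[H]/[N:1]=[CH:9]/[CH:3]=[C:8]=C`: C6-H1 forms, N1-H1 and C6-C8 break. The steps of one class all share one pattern of changing bonds between the same elements; in this step a carbon-hydrogen bond forms, a carbon-carbon bond breaks, a hydrogen-nitrogen bond breaks, a carbon-carbon single bond becomes a double bond, a carbon-nitrogen single bond becomes a double bond and a carbon-carbon double bond becomes a single bond; the members are steps that start from one molecule, taken from a public data set and computed anew. For the class it counts which bonds change and which of them share an atom, nothing else in the molecule; no member has more than 9 non-hydrogen atoms.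

The reactant, `C=[C:8]([CH3:6])/[CH:3]=[CH:9]\[NH2:1]`, is one open-chain molecule, a diene with an amino group at one end and a methyl group on an inner carbon. Along the chain, a methylene end is double-bonded to C8, C8 carries the methyl carbon C6 and is singly bonded to C3, C3 is double-bonded to C9, and C9 carries N1. C3 and C9 bear one hydrogen each, N1 bears two, H1 among them, and C6 bears three. The drawing puts C8 and N1 cis across the C3-C9 double bond. H1 leaves N1 and ends on C6, and C6 leaves C8, which gives methane, `[CH4:6]`. Within the chain, C3-C9 drops to a single bond, N1-C9 rises to a double bond and C8-C3 rises to a double bond. At the saddle point H1, N1, C9, C3, C8 and C6 form a ring of six atoms. The second product, `[H]/[N:1]=[CH:9]/[CH:3]=[C:8]=C`, is an open-chain imine with an allene end: N1 now bears one hydrogen, and C8 stands between two double bonds, to C3 and to the methylene end.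

Gas phase, electronic energies, barriers from the minimum at the reactant end of the path; the geometries come from B3LYP-D3(BJ)/def2-SVP. The barrier of this step: 80.7 kcal/mol at M06-2X/def2-TZVP; 80.6 kcal/mol at ωB97M-V/def2-TZVP; the move, -0.1 kcal/mol. Among the 30 steps of its class computed alike the median move is +0.4 kcal/mol; between -0.7 kcal/mol and +1.2 kcal/mol lie eight of ten: this step lies inside that span. A small median move, +0.4 kcal/mol: what counts on a next step of this class computed alike is the allowance, 1.1 kcal/mol around the barrier at M06-2X/def2-TZVP with the median added: it held in eight of ten or more of these steps. This step's own barriers, 80.7 kcal/mol at M06-2X/def2-TZVP and 80.6 kcal/mol at ωB97M-V/def2-TZVP, differ by 0.1 kcal/mol; with the median added the sum reads 81.1 kcal/mol and misses by 0.5 kcal/mol: within the allowance; on this step the median added makes the miss larger, not smaller. This step is one of the 30 steps counted.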